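`c1c(cccc1)-n1cc(C(C)(C)C)[c:2]c1N(C[CH:5]=[CH2:7])C(=O)Nc1ccc(Cl)cc1`

What does it take to join the two labelled carbons, C2 and C7, in the step drawn below? The reaction as drawn is `c1c(cccc1)-n1cc(C(C)(C)C)[c:2]c1N(C[CH:5]=[CH2:7])C(=O)Nc1ccc(Cl)cc1>>c1cc(-n2c3N(C(Nc4ccc(Cl)cc4)=O)C[CH:5][CH2:7][c:2]3c(C(C)(C)C)c2)ccc1`. The reaction is a six-membered ring closure by an aryl radical on an allyl group.

The reactant holds a five-membered ring with one nitrogen, and that nitrogen bears a phenyl group. C2 is a ring carbon with no hydrogen, drawn as the radical centre. One of its neighbours carries the tert-butyl group, and the other carries the tether nitrogen. This tether nitrogen also bears a carbonyl group, whose second nitrogen holds a chlorophenyl ring. A methylene links the tether nitrogen to C5, and C5 is doubly bonded to the terminal carbon C7.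

One bond forms, C7-C2. No drawn bond breaks. C7-C5 becomes single, and in the product C5 bears the unpaired electron while C7 is a methylene bonded to C2.

How close are C7 and C2 in the transition structure, and what has happened to the double bond there? The transition state has C7-C2 at 2.33 Å in the transition state, and the product has C7-C2 at 1.50 Å in the path's last minimum. For the other bond, the optimised structures give a C7-C5 length of 1.32 Å at the reactant end, C7-C5 at 1.35 Å at the transition state and C7-C5 at 1.49 Å in the path's last minimum.

What does reaching that transition state cost, and where does the step finish? For the energies, the measure is gas-phase electronic energy, from the reactant-side minimum. The origin of both energies and geometries is the neural network potential OrbMol v2. The computation gives a 5.1 kcal/mol barrier. The step as a whole carries a reaction energy that comes to -41.5 kcal/mol between the minima at either end. The path was followed from a single starting conformer. The potential imitates ωB97M-V/def2-TZVPD.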